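Student: When I read a barrier for this diazo compound and this imine, how much of the number belongs to the level of theory?

Tutor: Start with the drawing, `[CH2:5]=[N+:2]=[N-:8].C[C:7](C)=[N:1]C1CC1>>C[C:7]1(C)[CH2:5][N:2]=[N:8][N:1]1C1CC1`. On the left, C5 is a methylene end, doubly bonded to N2. N2 carries the formal positive charge and is bonded in turn to N8, which carries the formal negative charge. In the imine, C7 bears two methyl groups and is doubly bonded to N1, and N1 bears a cyclopropyl group, a three-membered ring.

Now read the right side of the arrow. Two bonds form, C5-C7 and N8-N1. C5-N2 drops to a single bond, and C7-N1 drops to a single bond. The product holds a five-membered ring of C7, C5, N2, N8 and N1, with the two methyl groups on C7 and the cyclopropyl group on N1.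

The step drawn here, read from left to right, is a 1,3-dipolar cycloaddition of a diazo compound to an imine.

At the saddle point between the two sides, the reacting atoms form a ring of five atoms. That saddle point and the minima on both sides were optimised at B3LYP-D3(BJ)/def2-SVP, and each of the three other levels is a single point on those structures. Your question then comes apart into smaller ones. How high is the barrier at the level of the optimisation? What does each single point give? How far does each value stand from the one we began with?

For all the numbers that follow, the level is B3LYP-D3(BJ)/def2-SVP in the gas phase, the energies are given in electronic energy and a barrier is counted from the separated molecules, unless something else is named.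

For the saddle point and the separated molecules, the calculation gives a 19.7 kcal/mol barrier above the separated molecules, in electronic energy at B3LYP-D3(BJ)/def2-SVP in the gas phase. The first single point comes to a 27.3 kcal/mol barrier above the separated molecules, in electronic energy at B3LYP/def2-SVP//B3LYP-D3(BJ)/def2-SVP in the gas phase. Next comes a 20.3 kcal/mol barrier above the separated molecules, in electronic energy at M06-2X/6-31G(d)//B3LYP-D3(BJ)/def2-SVP in the gas phase. The third single point arrives at a 24.6 kcal/mol barrier above the separated molecules, in electronic energy at M06-2X/def2-TZVP//B3LYP-D3(BJ)/def2-SVP in the gas phase.

The same structures also answer a question about the two ends of the path: what separates the reactants from the product? The optimised minima have a -24.0 kcal/mol reaction energy between the separate, relaxed molecules of the two sides, in electronic energy at B3LYP-D3(BJ)/def2-SVP in the gas phase. The first single point yields a -16.5 kcal/mol reaction energy between the separate, relaxed molecules of the two sides, in electronic energy at B3LYP/def2-SVP//B3LYP-D3(BJ)/def2-SVP in the gas phase. The second brings a -30.9 kcal/mol reaction energy between the separate, relaxed molecules of the two sides, in electronic energy at M06-2X/6-31G(d)//B3LYP-D3(BJ)/def2-SVP in the gas phase. For the third, the value is a -23.8 kcal/mol reaction energy between the separate, relaxed molecules of the two sides, in electronic energy at M06-2X/def2-TZVP//B3LYP-D3(BJ)/def2-SVP in the gas phase.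

Now back to the barrier, and to how far each single point stands from the level of the optimisation, in the same order. Take the dispersion term on its own: at B3LYP-D3(BJ)/def2-SVP, in electronic energy, the D3(BJ) dispersion term lowers the barrier, counted from the separated molecules, by 7.6 kcal/mol. Then the second single point: in electronic energy in the gas phase, the change from B3LYP-D3(BJ)/def2-SVP to M06-2X/6-31G(d)//B3LYP-D3(BJ)/def2-SVP moves the barrier, counted from the separated molecules, by 0.6 kcal/mol: the two values count as about the same. And for the third single point, in electronic energy in the gas phase, the change from B3LYP-D3(BJ)/def2-SVP to M06-2X/def2-TZVP//B3LYP-D3(BJ)/def2-SVP raises the barrier, counted from the separated molecules, by 4.9 kcal/mol.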